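`Cl[C:6]([CH:1]=[CH2:2])=[CH2:4].CO/[CH:5]=[CH:7]/[N+](=O)[O-]`

Two bonds form in this reaction, C2-C5 and C4-C7, and nothing drawn in the reactants breaks outright: C5-C7 drops to a single bond, C2-C1 drops to a single bond, C6-C4 drops to a single bond, and C1-C6 rises to a double bond. The atoms that carry these changes belong to two open-chain molecules. One is the chlorinated diene `Cl[C:6]([CH:1]=[CH2:2])=[CH2:4]`, a chain of four carbons in which two carbon-carbon double bonds flank a central single bond. Its two termini, C2 and C4, are unsubstituted methylene ends. The chlorine sits on the inner carbon C6, directly next to the terminus C4, while the other inner carbon, C1, carries a hydrogen. The second molecule is the alkene `CO/[CH:5]=[CH:7]/[N+](=O)[O-]`, whose two carbons each bear one hydrogen and one substituent. A methoxy group stands on C5 and a nitro group on C7, and the two are drawn trans across the double bond. The nitro group is drawn with a formally positive nitrogen and a formally negative oxygen, and the molecule as a whole is neutral. The reaction joins the two partners into one molecule, the cyclohexene `CO[C@@H:5]1[CH2:2][CH:1]=[C:6](Cl)[CH2:4][C@H:7]1[N+](=O)[O-]`, whose ring of six carbons runs C5, C2, C1, C6, C4, C7. The ring's double bond now lies between C1 and C6, with the chlorine still on C6 as a vinylic substituent. The methoxy group stays on C5, now a ring carbon beside the methylene C2. The nitro group stays on C7, beside the methylene C4, which separates C7 from the chlorine-bearing C6. C5 and C7 are adjacent stereocentres, each with the configuration given in the drawing.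

As drawn, this reaction is a Diels-Alder reaction; a card of that class is counted over 50 such reactions that we have computed ourselves, each with a path that joins its two ends; all of them are computed here along the path that puts the dienophile's carbonyl, cyano or nitro group exo (away from the diene's inner carbons) and places the carbon that bears it 1,3 to the diene's substituted carbon on the new ring, and pair a 2-substituted open-chain diene with an (E)-1,2-disubstituted alkene. At ωB97M-V/def2-TZVP//B3LYP-D3(BJ)/def2-SVP in the gas phase, all energies are electronic; a barrier counts from the separated molecules. Eight of ten barriers of the card lie between 16.4 kcal/mol and 24.2 kcal/mol; the median is 19.4 kcal/mol. As an estimate for a member left out, the median of the others has a mean absolute error of 2.6 kcal/mol; for 54% of the members it lies within two kcal/mol. Made without this reaction, the estimate is 19.3 kcal/mol. Calculated, the barrier is 22.3 kcal/mol. Among the card's barriers this one lies inside the span that holds eight of ten. The estimate missed by 3.0 kcal/mol, too low; that is about as large as the card's mean error of 2.6 kcal/mol. At the saddle point, C2-C5 measures 2.07 Å to 2.18 Å in eight of ten of the card's reactions, 2.13 Å by the card's estimate and 2.14 Å in the calculation; C4-C7 measures 2.26 Å to 2.47 Å in eight of ten of the card's reactions, 2.38 Å by the card's estimate and 2.24 Å in the calculation. The saddle point is early, judged by how far the bond changes have come.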